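Reading the groups off the drawing, reacting atoms only: `[BH3-:7][NH3+:4].C[CH:6]=[O:2]>>[BH2:7][NH2:4].C[CH2:6][OH:2]`. On the left stand two molecules. The amine borane `[BH3-:7][NH3+:4]` is a boron joined to a nitrogen, B7 to N4, drawn with a formal minus charge on B7 and a formal plus charge on N4. B7 carries three hydrogens, and H7 names the one among them that moves. N4 carries three hydrogens as well, and H4 names the one that moves from there. Apart from each other, B7 and N4 bear hydrogens and nothing else: this molecule has no carbon group at all. The partner `C[CH:6]=[O:2]` is acetaldehyde. Its C6 carries a methyl group and one hydrogen and is doubly bonded to O2, and O2 has no other neighbour. So the one carbon group next to any reacting atom is that methyl group on C6.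

As drawn, from left to right, this step is a transfer of two hydrogens from an amine borane to a carbonyl group.

Now the bookkeeping, atom by atom. Two bonds form: H4-O2 and H7-C6. Two bonds break: H4-N4 and B7-H7. H7 goes from B7 to C6, and H4 goes from N4 to O2. The amine borane thus gives up one hydrogen from each of its two heavy atoms, and acetaldehyde takes one hydrogen at each end of its carbon-oxygen double bond. C6-O2 drops to a single bond. On the right stands `[BH2:7][NH2:4]`, where B7 carries two hydrogens, N4 carries two hydrogens, and the formal charges are gone. B7-N4 is drawn as a single line on both sides of the arrow. Beside it stands the ethanol `C[CH2:6][OH:2]`: C6 now carries the methyl group, two hydrogens and O2, and O2 carries the former H4. The methyl group is drawn the same on both sides, and so are the two hydrogens that stay on B7 and the two that stay on N4. All four bonds that form or break belong to this one step as written. A path was followed from the saddle point down to both ends. How far have these four bonds come at that saddle point?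

Energies are electronic, at B3LYP-D3(BJ)/def2-SVP in the gas phase, counted from the complex of the two partners; how far a bond has come means the share made of its change in Wiberg bond order between the path's two ends. 12.1 kcal/mol is the barrier, -16.9 kcal/mol the reaction energy. At the saddle point H4-O2 measures 1.34 Å (bond order 0.31), H7-C6 measures 1.42 Å (bond order 0.40), H4-N4 measures 1.16 Å (bond order 0.58) and B7-H7 measures 1.36 Å (bond order 0.54). The 97 steps of its class, computed alike, have a median of 38% for how far the four forming and breaking bonds have come at the saddle point, and eight of ten lie between 35% and 41%; here it is 37% on the mean: this step lies inside that span. Of these steps the half with a reaction energy of -15.3 kcal/mol or under has its saddle points at a median of 38%, the other half at 39%: in this class the two halves do not part clearly; this step is of the more downhill half. The 87 classes computed alike, cut in three by their median reaction energies: in the most downhill third (-107.9 kcal/mol to -31.5 kcal/mol) the classes' saddle points lie at a median of 27%, in the middle third at 39%, in the third at the uphill end (-9.5 kcal/mol to +39.7 kcal/mol) at 51%; this step's class, at -15.3 kcal/mol, is of the middle third; for related steps textbooks know this direction, the more downhill the earlier the saddle point, as the Hammond postulate.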